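Study note, groups as drawn: `C/[C:6](=[N:7]/O)[C:2](=[O:3])[NH2:1]>>C[C:6]([N:7](O)[NH2:1])=[C:2]=[O:3]`. C6 carries a methyl group and a double bond to N7, N7 carries a hydroxyl group, and C6 is bonded to C2, the carbonyl carbon of a primary amide, with O3 as its oxygen and N1 as its amino nitrogen. In this step, as in every member of its class, a nitrogen-nitrogen bond forms, a carbon-nitrogen bond breaks, a carbon-carbon single bond becomes a double bond and a carbon-nitrogen double bond becomes a single bond; the members are steps that start from one molecule, all from a public data set and recomputed here. For the class it counts which bonds change and which of them share an atom, nothing else in the molecule; no member has more than 9 non-hydrogen atoms.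

The reactant is an oxime and a primary amide in one molecule, with the oxime carbon C6 bonded directly to the amide carbon C2. That pair of carbons stands between the two nitrogens: N1 hangs on C2 and N7 on C6, and the chain N1, C2, C6, N7 is open as drawn. N1-N7 forms, joining the amino nitrogen to the oxime nitrogen. C2-N1 breaks. C6-N7 drops to a single bond, and C2-C6 rises to a double bond. At the saddle point N1, C2, C6 and N7 form a four-membered ring, and O3 lies outside it. The product is a ketene: C2 now bears O3 and C6 alone, C6 bears the methyl group, N7 and its double bond to C2, and N7 bears the hydroxyl group, the amino nitrogen N1 and C6, all through single bonds.

Measured from the minimum at the reactant end of the path, the two barriers share one level, B3LYP-D3(BJ)/def2-SVP, which also gave geometries and harmonic frequencies; the gas counts as ideal, 1 atm, 298.15 K; in this class one molecule passes through the saddle point. A free energy of activation holds more than the electronic barrier: the changes in zero-point energy and thermal enthalpy, and the entropy change times minus the temperature. In free energy the barrier of this step reads 87.5 kcal/mol, in electronic energy 89.2 kcal/mol: they differ by the correction, -1.7 kcal/mol. In the 56 steps counted for this class the median correction is -1.5 kcal/mol, four in five from -2.5 kcal/mol to -0.6 kcal/mol; this step's correction lies inside that range. With only the electronic barrier of a further step in hand: take off 1.5 kcal/mol, keep 1.0 kcal/mol as margin; at least four of five counted steps lay inside. Tried on this step: 89.2 kcal/mol with 1.5 kcal/mol taken off comes to 87.7 kcal/mol; the calculation gives 87.5 kcal/mol: 0.2 kcal/mol off, inside the margin.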